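The eye of someone given only the structures goes at once to the azo bridge in `CO[C@@]1(C)C[C@@H:5]2[CH:2]=[N:1][C@H:3]1[N:8]=[N:6]2>>CO[C@@]1(C)C[CH:5]=[CH:2][N:1]=[CH:3]1.[N:6]#[N:8]`. The bicycle contains a ring of six atoms, among them a methylene carbon and a quaternary carbon bearing a methoxy and a methyl group. N6 and N8 bridge this ring between C5 and C3. C2 and N1 are joined by a double bond, C3 is bonded to N1 and to the quaternary carbon, and C5 is bonded to C2 and to the methylene carbon. The step drawn here, read from left to right, is a retro-Diels-Alder loss of dinitrogen from the bicyclic adduct of an azine and an alkene. Read from the structures, C5-N6 and N8-C3 break, C5-C2 and C3-N1 rise to double bonds, N1-C2 drops to a single bond, and N6 and N8 leave as dinitrogen.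

The forecaster reasoned that both bridge bonds to carbon would break in one motion. It reasoned that the formation of the triple bond in dinitrogen would make the step strongly downhill. The forecaster expected the two breaking bonds to differ. The forecaster argued that the imine nitrogen N1 could donate electron density into C3 as N8-C3 lengthened and that this bond should run ahead. The forecaster thought that C5-N6 would lag slightly because the new C5-C2 double bond would require the C2-N1 double bond to shift. N8-C3 was therefore expected to be the longer of the two at the saddle point. The forecaster judged that this extrusion would cost energy because both carbon-nitrogen bonds would have to be substantially broken before the triple bond and the new ring double bonds paid back. It reasoned that donation from the lone pair of N1 would lower the cost somewhat. The forecaster concluded that the transition state would be central because the two bonds should be stretched to about the midpoint of rupture.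

The energies come next: unless something else is named, an energy here is an electronic energy at PBE0-D3(BJ)/def2-SVP on geometries from B3LYP-D3(BJ)/def2-SVP in the gas phase, and a barrier is counted from the reactant at its lowest located minimum. The overall balance of the step comes to a -22.2 kcal/mol reaction energy in electronic energy between the separate, relaxed molecules of the two sides at PBE0-D3(BJ)/def2-SVP//B3LYP-D3(BJ)/def2-SVP in the gas phase. The climb comes out as a barrier of 11.3 kcal/mol in electronic energy above the reactant at its lowest located minimum at PBE0-D3(BJ)/def2-SVP//B3LYP-D3(BJ)/def2-SVP in the gas phase. The blind forecast of 30.0 kcal/mol for the barrier in electronic energy above the reactant at its lowest located minimum at PBE0-D3(BJ)/def2-SVP//B3LYP-D3(BJ)/def2-SVP in the gas phase came out 18.7 kcal/mol too high.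

With the energies set down, the geometry of the saddle comes next. The path has a single stage. On the C5 side the calculation has a C5-N6 distance of 1.51 Å at the reactant end of the path and a C5-N6 distance of 1.87 Å at the transition state. The forecast of 1.92 Å for C5-N6 came out 0.05 Å too long, which counts as a hit. On the C3 side the optimised structures have an N8-C3 distance of 1.50 Å at the reactant end of the path and an N8-C3 distance of 1.77 Å at the transition state. The forecast of 2.12 Å for N8-C3 came out 0.35 Å too long. Set side by side, N8-C3 at the transition state, 1.77 Å, is shorter than C5-N6, 1.87 Å. The forecast that N8-C3 would be the longer bond does not hold.

How far each bond has moved calls for a scale: bond orders are Wiberg bond orders in the IAO basis and charges are IAO charges, at B3LYP-D3(BJ)/def2-SVP. The two bonds to the bridge stand at C5-N6 with a bond order of 0.55 at the transition state and N8-C3 with a bond order of 0.60. In the ring the calculation has C5-C2 with a bond order of 1.26, C3-N1 with a bond order of 1.27 and N1-C2 with a bond order of 1.57. The bond between the two bridge nitrogen atoms shows N6-N8 with a bond order of 2.34. N6 carries -0.10 e on N6 at the reactant end of the path and then -0.06 e on N6 at the transition state. N8 carries -0.11 e on N8 at the reactant end of the path and then -0.06 e on N8 at the transition state. C5-N6 has covered 41% of the way to its product bond order, and N8-C3 has covered 36% of the way to its product bond order. The step has a synchronicity of 0.93 at the transition state, and the two breaking bonds have made 39% of their change in bond order on average at the transition state. The blind forecast that the transition state would be central does not hold: the transition state is early. PBE0-D3(BJ)/def2-SVP puts this step's reaction energy too high: on the same geometries ωB97M-V/def2-TZVP gives -34.0 kcal/mol.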